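Before any number is trusted, what do the drawn structures say? In `Clc1cccc([C@H:5]([O:3][CH:2]=[CH2:7])[CH:8]=[CH2:6])c1` the carbon C5 carries three things: a chlorophenyl ring, the ether oxygen O3 and the vinyl group made of C8 and C6. On the other side of O3 stands a second vinyl group, C2 and C7. The chlorine sits on the aryl ring, away from the reacting atoms. The product `Clc1cccc(/[CH:5]=[CH:8]\[CH2:6][CH2:7][CH:2]=[O:3])c1` is an aldehyde whose chain ends in an alkene next to that same ring.

Which bonds have to change to get there? C7-C6 forms between the two methylene ends, and O3-C5 breaks. C2-O3 rises to a double bond and C5-C8 rises to a double bond, while C7-C2 drops to a single bond and C8-C6 drops to a single bond. At the saddle point the reacting atoms form a ring of six atoms, and the optimised structure has it as a boat.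

How high is the barrier, and at what level is that height stated? A convention is needed here: what follows is electronic energy at B3LYP-D3(BJ)/def2-SVP in the gas phase wherever nothing else is named, with each barrier counted from the reactant at its lowest located minimum. For the step at the geometry's own level the calculation finds a barrier of 29.4 kcal/mol in electronic energy above the reactant at its lowest located minimum at B3LYP-D3(BJ)/def2-SVP in the gas phase. The other side of the step lies at a reaction energy of -19.8 kcal/mol in electronic energy between the separate, relaxed molecules of the two sides at B3LYP-D3(BJ)/def2-SVP in the gas phase.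

How firmly does such a number stand once other levels are applied as single points to the same optimised structures? Take the same functional name with the other basis set. In the calculation, going from B3LYP-D3(BJ)/def2-SVP to B3LYP-D3(BJ)/def2-TZVP//B3LYP-D3(BJ)/def2-SVP, in electronic energy in the gas phase, lowers the barrier, counted from the reactant at its lowest located minimum, by 1.5 kcal/mol. The result is a barrier of 27.9 kcal/mol in electronic energy above the reactant at its lowest located minimum at B3LYP-D3(BJ)/def2-TZVP//B3LYP-D3(BJ)/def2-SVP in the gas phase.

What does the next level say? Here going from B3LYP-D3(BJ)/def2-SVP to PBE0-D3(BJ)/def2-TZVP//B3LYP-D3(BJ)/def2-SVP, in electronic energy in the gas phase, raises the barrier, counted from the reactant at its lowest located minimum, by 2.4 kcal/mol. That leaves a barrier of 31.8 kcal/mol in electronic energy above the reactant at its lowest located minimum at PBE0-D3(BJ)/def2-TZVP//B3LYP-D3(BJ)/def2-SVP in the gas phase, and with it comes a reaction energy of -19.9 kcal/mol in electronic energy between the separate, relaxed molecules of the two sides at PBE0-D3(BJ)/def2-TZVP//B3LYP-D3(BJ)/def2-SVP in the gas phase.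

Two levels remain, again one basis set after the other. For the one, going from B3LYP-D3(BJ)/def2-SVP to ωB97X-D/def2-SVP//B3LYP-D3(BJ)/def2-SVP, in electronic energy in the gas phase, raises the barrier, counted from the reactant at its lowest located minimum, by 8.3 kcal/mol. The computed value is a barrier of 37.6 kcal/mol in electronic energy above the reactant at its lowest located minimum at ωB97X-D/def2-SVP//B3LYP-D3(BJ)/def2-SVP in the gas phase. For the other, going from B3LYP-D3(BJ)/def2-SVP to ωB97X-D/def2-TZVP//B3LYP-D3(BJ)/def2-SVP, in electronic energy in the gas phase, raises the barrier, counted from the reactant at its lowest located minimum, by 6.9 kcal/mol. The sceptic's closing entry is a barrier of 36.3 kcal/mol in electronic energy above the reactant at its lowest located minimum at ωB97X-D/def2-TZVP//B3LYP-D3(BJ)/def2-SVP in the gas phase.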